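`C[C:5]#[N+:2][CH2-:4].FC(F)[C:1]1=[CH:6]CCCC1`

A single group on the alkene carbon C1 sets the four cyclohexene partners apart, while the neighbouring alkene carbon C6 bears a hydrogen in every member. In the difluoromethyl member the reaction reads `C[C:5]#[N+:2][CH2-:4].FC(F)[C:1]1=[CH:6]CCCC1>>C[C:5]1=[N:2][CH2:4][C@:1]2(C(F)F)CCCC[C@H:6]12`. The other partner is the same throughout, the nitrile ylide `[CH2-:4][N+:2]#[C:5]C`. Its terminal methylene carbon C4 bears the formal negative charge and N2 the formal positive charge, while C5, joined to N2 by a triple bond, bears a methyl group. Every bond that forms joins a carbon of the ylide to a carbon of the alkene. Two bonds form, C5-C6 and C4-C1, while C6-C1 drops to a single bond and N2-C5 drops to a double bond. C4 attaches to the carbon that bears the group, and C5 attaches to the carbon that bears hydrogen. The product of this member, `C[C:5]1=[N:2][CH2:4][C@:1]2(C(F)F)CCCC[C@H:6]12`, holds a five-membered ring fused to the six-membered carbocycle. C1 becomes a quaternary carbon and C6 keeps its hydrogen. The group on C1 stays outside the new ring and passes into the product unchanged.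

The partners are `FC(F)[C:1]1=[CH:6]CCCC1` with a difluoromethyl group, `FC(F)(F)[C:1]1=[CH:6]CCCC1` with a trifluoromethyl group, `N#CC[C:1]1=[CH:6]CCCC1` with a cyanomethyl group and `O=[N+]([O-])[C:1]1=[CH:6]CCCC1` with a nitro group. Three of these groups join C1 through carbon, and the nitro group joins it through nitrogen. In the two fluorinated members the fluorine atoms sit on the carbon attached to C1. In the cyanomethyl member a methylene stands between C1 and the cyano group.

The forecaster reasoned that the ylide would react through its filled orbital with the empty orbital of the alkene. The forecaster reasoned that any group pulling electron density out of the C1-C6 double bond should lower that empty orbital and with it the barrier. The ranking should then follow the pulling power of the group on C1. The forecaster judged that the size of each group at C1 would count for less than this withdrawal. The forecaster expected the nitro group to give the lowest barrier, with inductive pull and conjugation both acting on the double bond. The trifluoromethyl group should come second, as a strong inductive acceptor without conjugation. With one fluorine fewer the difluoromethyl group should withdraw less and come third. The forecaster reasoned that a methylene next to C1 would let the pull of the cyano group reach the double bond only weakly, and it expected the highest barrier for this member.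

Unless something else is named, barriers are counted from the separated molecules and given in electronic energy, in the gas phase, at ωB97M-V/def2-TZVP//B3LYP-D3(BJ)/def2-SVP. The blind forecast that the barriers would rise in the order the nitro member, the trifluoromethyl member, the difluoromethyl member and the cyanomethyl member holds as far as the calculation tells them apart: in rising order of the barrier in electronic energy above the separated molecules at ωB97M-V/def2-TZVP//B3LYP-D3(BJ)/def2-SVP in the gas phase: the nitro member, 1.6 kcal/mol; the trifluoromethyl member, 6.5 kcal/mol; the cyanomethyl member, 8.6 kcal/mol, and the difluoromethyl member, 8.6 kcal/mol, about the same. The series covers a range of 7.0 kcal/mol between the lowest and the highest value of the barrier in electronic energy above the separated molecules at ωB97M-V/def2-TZVP//B3LYP-D3(BJ)/def2-SVP in the gas phase in the series. Energies taken directly from the optimised geometries give a barrier for the nitro member of -2.6 kcal/mol in electronic energy above the separated molecules at B3LYP-D3(BJ)/def2-SVP in the gas phase. Across the series the same energies give a range of 7.9 kcal/mol between the lowest and the highest value of the barrier in electronic energy above the separated molecules at B3LYP-D3(BJ)/def2-SVP in the gas phase in the series.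

Now the reaction energies. In rising order of the reaction energy in electronic energy between the separate, relaxed molecules of the two sides at ωB97M-V/def2-TZVP//B3LYP-D3(BJ)/def2-SVP in the gas phase: the nitro member, -77.9 kcal/mol; the cyanomethyl member, -76.8 kcal/mol, and the difluoromethyl member, -76.8 kcal/mol, and the trifluoromethyl member, -76.7 kcal/mol, about the same.

The next questions concern the progress of the bonds, and the bond orders are of Wiberg's kind, in the IAO basis, at B3LYP-D3(BJ)/def2-SVP. The transition state is early in all four members. The forming bond C4-C1 is taken member by member. In rising order of the share of its change in bond order that C4-C1 has made at the transition state: the nitro member, 12%; the trifluoromethyl member, 22%, and the difluoromethyl member, 23%, and the cyanomethyl member, 24%, about the same. Turning to the other forming bond, C5-C6 has made 26% of its change in bond order at the transition state of the difluoromethyl member, C5-C6 has made 26% of its change in bond order at the transition state of the trifluoromethyl member and C5-C6 has made 26% of its change in bond order at the transition state of the cyanomethyl member. In the nitro member, C5-C6 has made 29% of its change in bond order at the transition state of the nitro member. The two forming bonds can also be compared within each member. C5-C6 and C4-C1 are about equally far along at the transition state of the difluoromethyl member, at the transition state of the trifluoromethyl member, C5-C6 and C4-C1 are about equally far along, and at the transition state of the cyanomethyl member, C5-C6 and C4-C1 are about equally far along. By contrast, at the transition state of the nitro member, C4-C1 is less advanced than C5-C6. Taking both bonds at once, on average the two forming bonds stand at 20% of their change in bond order at the transition state of the nitro member, and on average the two forming bonds stand at 25% of their change in bond order at the transition state of the difluoromethyl member.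

Synchronicity is the next measure, of how evenly the two forming bonds change. The members joined to C1 through carbon show a synchronicity of 0.93 at the transition state of the difluoromethyl member, a synchronicity of 0.90 at the transition state of the trifluoromethyl member and a synchronicity of 0.96 at the transition state of the cyanomethyl member. Beside them stands a synchronicity of 0.60 at the transition state of the nitro member.

Now the distance between C4 and C1 at the transition state. In rising order of the length of C4-C1 at the transition state: the difluoromethyl member, 2.50 Å, and the cyanomethyl member, 2.51 Å, about the same; the trifluoromethyl member, 2.55 Å; the nitro member, 2.79 Å. Does the barrier go along with this distance? Among the four members, in every pair that differs in both, the lower barrier in electronic energy above the separated molecules at ωB97M-V/def2-TZVP//B3LYP-D3(BJ)/def2-SVP in the gas phase goes with the longer C4-C1 distance at the transition state.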